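`C[Si](C)(C)C[N+:2]([C-:1](C)[CH:9]=[CH2:4])=[CH2:5]`

Look at a single group, the one on N2. In `C=C[C-](C)[N+](=C)C[Si](C)(C)C` that group is (trimethylsilyl)methyl, and in `C=C[C-](C)[N+](=C)C1CCCC1` it is cyclopentyl; every other atom of the two molecules is the same. Now read the step of the first member from left to right: `C[Si](C)(C)C[N+:2]([C-:1](C)[CH:9]=[CH2:4])=[CH2:5]>>C[Si](C)(C)C[N:2]1[C:1](C)=[CH:9][CH2:4][CH2:5]1`. The cyclopentyl member runs through the same change of bonds and ends in `CC1=CCCN1C1CCCC1`.

What happens to the bonds? C5-C4 forms, joining the terminal carbon C4 to C5. N2-C5 drops to a single bond, C9-C4 drops to a single bond, and C1-C9 rises to a double bond. Each product holds a five-membered ring with the nitrogen in it.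

Where does the change sit, then? N2 gains no new bond in the drawing, but it is bonded directly to C5, and C5 is an atom that gains one. The group therefore stands on the ring nitrogen, next to a reacting carbon. That leaves you with three open questions. What does the group do to the barrier? What does it do to the transition state? And where does each member end?

Start with the barrier, and with how we count it: unless something else is named, barriers are counted from the reactant at its lowest located minimum and given in electronic energy, in the gas phase, at ωB97M-V/def2-TZVP//B3LYP-D3(BJ)/def2-SVP. Put the two members side by side, and from the (trimethylsilyl)methyl member to the cyclopentyl member the barrier in electronic energy above the reactant at its lowest located minimum at ωB97M-V/def2-TZVP//B3LYP-D3(BJ)/def2-SVP in the gas phase goes down by 2.3 kcal/mol, from 11.3 kcal/mol to 9.0 kcal/mol.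

Now go to the transition state of each member. C5 is bonded to the nitrogen that carries the group. The bond to ask about is C5-C4, the one new bond of the step. How long is it at the saddle point? C5-C4 at the transition state of the (trimethylsilyl)methyl member, 2.45 Å, and that bond at the transition state of the cyclopentyl member, 2.48 Å, are about the same.

You need a yardstick for the next question: by bond order is meant the Wiberg bond order in the IAO basis, at B3LYP-D3(BJ)/def2-SVP. How far along the path does each saddle point stand? In the calculation, the transition state is early in both members.

And where does the step end, once the ring has closed? For the two products, the reaction energy in electronic energy between the reactant and the product, each at its lowest located minimum at ωB97M-V/def2-TZVP//B3LYP-D3(BJ)/def2-SVP in the gas phase for the cyclopentyl member, -47.5 kcal/mol, is lower than that for the (trimethylsilyl)methyl member, -43.5 kcal/mol.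

Return to the barrier for a final comparison: the barrier in electronic energy above the reactant at its lowest located minimum at B3LYP-D3(BJ)/def2-SVP in the gas phase for the (trimethylsilyl)methyl member, 12.9 kcal/mol, is higher than that for the cyclopentyl member, 11.2 kcal/mol.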